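`O=[N+]([O-])c1ccc([N:2]=[N+:1]=[N-:9])cc1.CS(=O)(=O)[C:4]#[N:3]`

On the azide, N2 carries a benzene ring, and that ring bears a nitro group at the position opposite N2. At the other partner, C4 of the cyano group carries a methylsulfonyl group through a carbon-sulfur bond. The reaction as drawn is `O=[N+]([O-])c1ccc([N:2]=[N+:1]=[N-:9])cc1.CS(=O)(=O)[C:4]#[N:3]>>CS(=O)(=O)[c:4]1[n:2](-c2ccc([N+](=O)[O-])cc2)[n:1][n:9][n:3]1`. As drawn, from left to right, this step is a 1,3-dipolar cycloaddition of an organic azide to a cyano group.

The azide `[N-:9]=[N+:1]=[N:2]c1ccc([N+](=O)[O-])cc1` has a chain of three nitrogens: N2 at the benzene ring, N1 in the middle with a formal plus charge, and N9 at the free end with a formal minus charge. The sulfonyl compound `CS(=O)(=O)[C:4]#[N:3]` has C4 joined to N3 by a triple bond, and N3 is a terminal atom with nothing else on it.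

Two bonds form, and each joins an end of the azide chain to an end of the cyano group. N2 bonds to C4, and N9 bonds to N3. C4-N3, drawn triple in the reactant, stands as a ring bond in the product. N1-N9, drawn double in the azide, is a ring bond there as well. The product `CS(=O)(=O)[c:4]1[n:3][n:9][n:1][n:2]1-c1ccc([N+](=O)[O-])cc1` has a new five-membered ring of one carbon and four nitrogens, a tetrazole. N2 now bears the nitrophenyl ring as a ring atom, C4 bears the methylsulfonyl group, and N9 and N3 bear only their ring bonds.

The two barriers told here count from the separated molecules; in this class two molecules meet at the saddle point; all at B3LYP-D3(BJ)/def2-SVP in the gas phase, the geometries and harmonic frequencies too. No vibration is ever at rest; what all of them keep at absolute zero is the zero-point energy, and its change enters the barrier. A barrier of 11.1 kcal/mol with zero-point energy stands beside this step's electronic barrier of 10.2 kcal/mol: the correction is +0.9 kcal/mol. The class is counted over 31 steps: their median correction is +0.9 kcal/mol, and four in five of them fall between +0.7 kcal/mol and +1.1 kcal/mol; the step told here lies inside that range. A margin of 0.2 kcal/mol around the electronic barrier plus 0.9 kcal/mol took in at least four in five of these steps: keep it for a further step. Here: 10.2 kcal/mol plus 0.9 kcal/mol makes 11.1 kcal/mol, against 11.1 kcal/mol computed: 0.0 kcal/mol apart, inside the margin. This step's electronic barrier is better taken from ωB97M-V/def2-TZVP, which on the same geometries gives 18.1 kcal/mol.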